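What can be read off the drawings before any number is asked for? The diene `N#C[C:3]([CH:6]=[CH2:5])=[CH2:8]` carries a cyano group on C3, an inner carbon, and its two ends are the methylene carbons C5 and C8; C8 is bonded directly to C3, while C5 is bonded to C6. The dienophile `C/[CH:7]=[CH:2]/[N+](=O)[O-]` has a nitro group on C2 and a methyl group on C7.

Which bonds does each path make? On the two meta paths C5-C7 forms and C8-C2 forms, as in `N#C[C:3]([CH:6]=[CH2:5])=[CH2:8].C/[CH:7]=[CH:2]/[N+](=O)[O-]>>C[C@H:7]1[CH2:5][CH:6]=[C:3](C#N)[CH2:8][C@@H:2]1[N+](=O)[O-]`. On the two para paths C5-C2 forms and C8-C7 forms, as in `N#C[C:3]([CH:6]=[CH2:5])=[CH2:8].C/[CH:7]=[CH:2]/[N+](=O)[O-]>>C[C@H:7]1[CH2:8][C:3](C#N)=[CH:6][CH2:5][C@@H:2]1[N+](=O)[O-]`. In each pair one path is called endo and the other exo. On all four, the reacting atoms form a ring of six atoms at the transition state.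

What would one expect from the structures alone? The forecaster mistakenly reasoned that the nitro group would leave C7 as the nucleophilic end of the dienophile, whereas that group makes C7 the electrophilic end. It reasoned that C8 would carry the larger orbital coefficient on the diene, so that joining C8 to C7 should give the better pairing. The forecaster also thought that the meta paths would bring the nitro group next to the cyano-bearing carbon at some cost, though in fact C8 lies between that carbon and the nitro-bearing C2. The forecaster expected that both para paths would have barriers below both meta paths. Within each pair, the forecaster argued that the nitro group would find a stabilizing contact with the diene on the endo path, and that the exo path should go without it. The forecaster judged that endo would lie below exo in each pair, and that this gap should be smaller than the regiochemical one.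

To test an order of barriers, the convention has to be fixed: the level is ωB97M-V/def2-TZVP//B3LYP-D3(BJ)/def2-SVP in the gas phase and the energies are given in electronic energy, unless something else is named; a barrier is counted from the separated molecules. On the ranking, the blind forecast that the barriers would rise in the order the endo para path, the exo para path, the endo meta path and the exo meta path does not hold: in rising order of the barrier in electronic energy above the separated molecules at ωB97M-V/def2-TZVP//B3LYP-D3(BJ)/def2-SVP in the gas phase: the exo para path, 17.1 kcal/mol, and the exo meta path, 17.3 kcal/mol, about the same; the endo para path, 18.5 kcal/mol, and the endo meta path, 19.0 kcal/mol, about the same.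

How wide is the whole spread? The four paths span a range of 1.9 kcal/mol between the lowest and the highest value of the barrier in electronic energy above the separated molecules at ωB97M-V/def2-TZVP//B3LYP-D3(BJ)/def2-SVP in the gas phase in the series. What separates the two exo paths? Here the barrier in electronic energy above the separated molecules at ωB97M-V/def2-TZVP//B3LYP-D3(BJ)/def2-SVP in the gas phase of the exo para path and that of the exo meta path lie 0.2 kcal/mol apart, which counts as about the same. And between the two para paths, the barrier in electronic energy above the separated molecules at ωB97M-V/def2-TZVP//B3LYP-D3(BJ)/def2-SVP in the gas phase of the endo para path lies 1.4 kcal/mol above that of the exo para path.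

What do the saddle points look like? Start with the endo meta path, where C5-C7 at the transition state of the endo meta path, 2.24 Å, is shorter than C8-C2, 2.29 Å. Its exo counterpart shows lengths of 2.22 Å for C5-C7 and 2.31 Å for C8-C2 at the transition state of the exo meta path. On the exo para path, C5-C2 at the transition state of the exo para path, 2.43 Å, is longer than C8-C7, 2.12 Å. The endo para path has lengths of 2.41 Å for C5-C2 and 2.14 Å for C8-C7 at the transition state of the endo para path.

Lengths alone do not say how far a bond has come, and a measure is needed: by bond order is meant the Wiberg bond order in the IAO basis, at B3LYP-D3(BJ)/def2-SVP. By that measure, C5-C7 and C8-C2 are about equally far along at the transition state of the endo meta path, and at the transition state of the exo meta path, C5-C7 and C8-C2 are about equally far along. For the para regiochemistry, at the transition state of the exo para path, C8-C7 is further along than C5-C2. On the endo para path, C5-C2 stands at 26% of its change in bond order at the transition state of the endo para path, and C8-C7 stands at 41% of its change in bond order. As to where the saddle points sit along the way, the transition state is early in all four paths.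

Do the products tell the paths apart? The reaction energies come out, in rising order of the reaction energy in electronic energy between the separate, relaxed molecules of the two sides at ωB97M-V/def2-TZVP//B3LYP-D3(BJ)/def2-SVP in the gas phase: the endo para path, -49.8 kcal/mol, and the exo para path, -49.8 kcal/mol, and the endo meta path, -49.5 kcal/mol, and the exo meta path, -49.5 kcal/mol, about the same.

Can one path be singled out by its barrier? The exo para path and the exo meta path lie too close to name a winner.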